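Which bonds have to change in `N#Cc1ccc(-[c:5]2[n:9][s:3][c:8](=O)[o:6]2)cc1>>N#Cc1ccc([C:5]#[N+:9][S-:3])cc1.O=[C:8]=[O:6]`? Two bonds break, C5-O6 and S3-C8, and no bond forms between atoms that were apart. Two further bonds stay in place and change their order, C5-N9 and C8-O6.

The step drawn here, read from left to right, is a loss of carbon dioxide from a 1,3,4-oxathiazol-2-one to a nitrile sulfide.

What is the starting molecule? The reactant `N#Cc1ccc(-[c:5]2[n:9][s:3][c:8](=O)[o:6]2)cc1` holds a five-membered ring. Going round it from C5 one meets N9, S3, C8 and O6, and O6 is bonded to C5 again, which closes the ring. The reactant carries no formal charge.

What do the atoms of this ring bear? C5 bears a benzene ring, and the position of that benzene ring opposite C5 carries a cyano group. C8 bears a carbonyl oxygen outside the ring. N9, S3 and O6 bear no group at all: each is bonded only to its two neighbours in the ring. The cyano group is on no list of changing bonds, and it stands unchanged on both sides of the arrow.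

What comes out? Two separate molecules come out, and the five-membered ring is gone. The nitrile sulfide `N#Cc1ccc([C:5]#[N+:9][S-:3])cc1` is an open chain on the same benzene ring: C5 is joined to N9 by a triple bond, and N9 is joined to S3, which ends the chain. As drawn, N9 carries a formal positive charge and S3 a formal negative one. Carbon dioxide `O=[C:8]=[O:6]` has C8 between two oxygens, O6 and the former carbonyl oxygen, with a double bond to each.

Where does each atom go? With C5-O6 broken, O6 stays on C8, and C8-O6 rises to a double bond. With S3-C8 broken, S3 stays on N9. C5 keeps the benzene ring and N9, and C8 keeps both of its oxygens. The ring thus opens at two places, and it parts into a piece of three ring atoms, C5, N9 and S3, and a piece of two ring atoms, C8 and O6. Both breaks and both changes of order belong to the same step.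

How far a bond has come means the share that it has made of its change in Wiberg bond order between the path's two ends; energies are electronic, at B3LYP-D3(BJ)/def2-SVP, in the gas phase, counted from the minimum at the reactant end of the path. The step has a barrier of 34.9 kcal/mol and a reaction energy of +8.7 kcal/mol. The saddle point in numbers: C5-O6 2.03 Å (bond order 0.28) and S3-C8 2.23 Å (bond order 0.50).

At the saddle point the two breaking bonds have come 63% of their way on the mean; its class, 144 steps computed alike, has a median of 62%, with eight of ten from 61% to 62%: this step lies at the upper edge of that span, within a point of its end. Of these steps the half with a reaction energy of +8.4 kcal/mol or under has its saddle points at a median of 62%, the other half at 62%: within a point of each other: in this class the two halves do not part; this step is of the more uphill half. From class to class: of the 116 classes computed alike, the third whose median reaction energies are the most downhill (-107.7 kcal/mol to -31.9 kcal/mol) has its classes' saddle points at a median of 27%, the middle third 40%, the third at the uphill end (-6.0 kcal/mol to +37.8 kcal/mol) 51%; this step's class, at +8.4 kcal/mol, is of the last third; for related steps textbooks know this direction, the more downhill the earlier the saddle point, as the Hammond postulate.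

Of every 100 steps of this step's class 100 have the bond in C5-O6's place further along at the saddle point, 0 the one in S3-C8's place, and in 0 the two are level or no call can be made; in this step C5-O6 is the further along. A next step of this step's class has one point to allow for around the class's median: eight of ten or more of its steps keep within that. On the same geometries the more reliable ωB97M-V/def2-TZVP gives this step a barrier of 43.3 kcal/mol and a reaction energy of +18.3 kcal/mol. At ωB97M-V/def2-TZVP the median reaction energy for this step's class would be about +17 kcal/mol in place of +8.4 kcal/mol.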